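`C/[N+:6]([CH2-:1])=[CH:7]/[C:3](C)=O.O=[N+]([O-])[CH:8]=[CH2:2]>>C[N:6]1[CH2:1][CH2:2][C@@H:8]([N+](=O)[O-])[C@H:7]1[C:3](C)=O`

`C/[N+:6]([CH2-:1])=[CH:7]/[C:3](C)=O.CO[CH:8]=[CH2:2]>>CO[C@H:8]1[C@@H:7]([C:3](C)=O)[N:6](C)[CH2:1][CH2:2]1`

The pair shown is made of two reactions of a single class: from left to right as drawn, a 1,3-dipolar cycloaddition of an azomethine ylide to an alkene each time.

The single change between the two structures is the group on C8: a nitro group in the nitro member, a methoxy group in the methoxy member. The left-hand side of each reaction holds two separate molecules. One is the same azomethine ylide in both members: N6 carries a methyl group and a positive formal charge, C1 is a methylene end with a negative formal charge, and C7, joined to the nitrogen by a double bond, carries an acetyl group through C3. The other is an alkene in which C8 is doubly bonded to the terminal methylene carbon C2. The right-hand side of each reaction is one molecule with a five-membered ring containing one nitrogen atom. That ring runs through N6, C1, C2, C8 and C7. Two bonds form: C7-C8 and C1-C2. C8-C2 drops to a single bond. The carbon-nitrogen double bond at C7 is gone, a single bond stands in its place, and the formal charges on N6 and C1 are gone too. The changed group is bound directly to C8 on both sides, through nitrogen in the nitro member and through oxygen in the methoxy member. It therefore sits on an atom whose bonds change: C8 is one end of the new bond C7-C8 and one end of C8-C2.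

Reactants and products keep the structures optimised at B3LYP-D3(BJ)/def2-SVP, at whichever level their energy is computed; one definition serves both members: right-hand side less left-hand side, taken between the separate, relaxed molecules of the two sides; the four reaction energies are electronic energies, computed for the gas phase; lower means more negative or less positive, and a lower member is named only where the two differ by more than 1.0 kcal/mol.

At M06-2X/def2-TZVP the reaction energy of the nitro member is -54.5 kcal/mol and that of the methoxy member -49.0 kcal/mol; the two differ by 5.5 kcal/mol, with the nitro member the lower.

The nitro member has a reaction energy of -58.1 kcal/mol at ωB97M-V/def2-TZVP, the methoxy member one of -53.4 kcal/mol; the two differ by 4.7 kcal/mol, with the nitro member the lower.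

Subtracting the nitro member's reaction energy from the methoxy member's gives the energy of a formal exchange: the methoxy member's reaction forwards, the nitro member's backwards.

The step from M06-2X/def2-TZVP to ωB97M-V/def2-TZVP changes the reaction energy of the nitro member by -3.6 kcal/mol and that of the methoxy member by -4.4 kcal/mol; the difference between the two changes by 0.8 kcal/mol, from +5.5 kcal/mol to +4.7 kcal/mol.

For this class the count runs over 381 pairs, which draw on 354 reactions: one reaction energy shifts by 4.5 kcal/mol and a pair's difference by 0.3 kcal/mol (median sizes); in eight pairs out of ten the difference changes by 0.7 kcal/mol at most; a lower member can be named at M06-2X/def2-TZVP in 293 pairs: at ωB97M-V/def2-TZVP the same member is lower in 272, the other in none, and the call is too close in 21; this pair was itself counted.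

Given a further pair from this class, take the difference at ωB97M-V/def2-TZVP to be its value at M06-2X/def2-TZVP: within 0.7 kcal/mol of that value eight times out of ten; the ranking is kept in 272 of 293 ranked pairs; one reaction energy alone shifts by 4.5 kcal/mol in the median, at least double the 0.3 kcal/mol of a difference; agreement between the two settings is counted; the accuracy of either level is a separate matter.

For this pair the rule is off by 0.8 kcal/mol, a miss outside the 0.7 kcal/mol that covers eight pairs in ten; the ranking is the same both times: the nitro member lies lower at M06-2X/def2-TZVP and at ωB97M-V/def2-TZVP.

How often such an estimate holds was counted on some computed cases of the class; for further cases it may hold less often.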